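Start with what you can read off the drawing, `CC[C:4]#[CH:6].Cl[B:2](Cl)[Cl:7]>>CC/[C:4](=[CH:6]/[Cl:7])[B:2](Cl)Cl`: an ethyl group sits on C4, a hydrogen sits on C6, and these two carbons share the triple bond of a terminal alkyne, while B2 in boron trichloride bears three chlorine atoms and nothing else. The step drawn here, read from left to right, is a haloboration of an alkyne, boron and the halogen adding to one side over four centres. Which atom goes where? Follow the labels. Boron goes to the carbon with the ethyl group: C4-B2 forms. One chlorine, Cl7, passes from boron to the terminal carbon: B2-Cl7 breaks and C6-Cl7 forms. What remains of the triple bond? C4-C6 drops to a double bond. And the product? C4 now bears the ethyl group and a boron with two chlorines on it, and C6 bears its hydrogen and Cl7. Gas phase, electronic energies, barriers from the separated molecules; the geometries come from B3LYP-D3(BJ)/def2-SVP. This step's barrier reads 19.8 kcal/mol at M06-2X/def2-TZVP and 17.4 kcal/mol at ωB97M-V/def2-TZVP, a move by -2.4 kcal/mol. Of its class 53 steps are computed alike: for them that move has a median of -2.4 kcal/mol, and eight of ten lie between -3.1 kcal/mol and -1.9 kcal/mol: this step lies inside that span. For a next step of this class computed alike: add the class's median to the barrier at M06-2X/def2-TZVP and allow for 0.7 kcal/mol: in eight of ten or more of these steps the sum lay that near the barrier at ωB97M-V/def2-TZVP. Taken as it is, this step's barrier at M06-2X/def2-TZVP misses the one at ωB97M-V/def2-TZVP by 2.4 kcal/mol; adding the median gives 17.4 kcal/mol and leaves 0.0 kcal/mol: within the allowance. The 53 steps counted include this step.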